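`COC(=O)c1ccc([S@@:8](=[O:5])[C@@H:2](C)[CH3:6])cc1`

The bonds to be made and broken, H6-O5, H6-C6 and C2-S8, join the named atoms of `COC(=O)c1ccc([S@@:8](=[O:5])[C@@H:2](C)[CH3:6])cc1>>COC(=O)c1ccc([S:8][OH:5])cc1.C[CH:2]=[CH2:6]`. As drawn, from left to right, this step is a sulfoxide syn elimination.

The left side holds a single molecule, a sulfoxide. Its benzene ring bears a methyl ester group and, para to that group, the sulfur atom S8. S8 carries the oxygen atom O5 through a drawn double bond, and S8 is drawn as a stereocentre. The isopropyl group on S8 is attached through its central carbon, C2; C6 is one of its two methyl carbons, and H6 is one of the three hydrogens on C6. Every atom on both sides is drawn without a formal charge.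

The right side holds two molecules. One is a sulfenic acid, in which S8 stays on the ring and carries a hydroxyl group made up of O5 and the former H6. The other is propene, which contains C2, C6 and the second methyl group of the isopropyl group. H6-O5 is the new bond of the product side. H6-C6 is lost at the methyl carbon, and C2-S8 is lost between the sulfur atom and the isopropyl group. The sulfur-oxygen bond, drawn double on the left, is drawn single on the right, where S8 bears no stereocentre mark. C6-C2 rises to a double bond in propene, with C6 as its methylene end.

A single level serves throughout, B3LYP-D3(BJ)/def2-SVP in the gas phase, for geometries and harmonic frequencies too; in this class one molecule becomes two; the two reaction energies told here are taken between the separate, relaxed molecules of the two sides, as the product side's energy less the reactant side's; free energies are for ideal gases at 298.15 K, each species at 1 atm. This step's reaction energy: 12.7 kcal/mol in electronic energy, -2.4 kcal/mol in free energy; the correction is -15.1 kcal/mol. By itself the entropy term is -13.0 kcal/mol: each of the two products has translation and rotation of its own, where the one reactant had a single share; zero-point energy and thermal enthalpy make up the other -2.1 kcal/mol of the correction. Class aside, over 8,144 computed steps in which one molecule becomes two, none larger than 24 non-hydrogen atoms, the corrections have their median at -15.1 kcal/mol; -17.1 kcal/mol to -13.3 kcal/mol holds four in five; for a step whose class is not counted, that gives: electronic reaction energy less 15.1 kcal/mol, margin 2.0 kcal/mol. The margin is too narrow for some kinds of splitting, though, which take off about 18 kcal/mol. Counting this class alone, 93 steps give a median correction of -15.5 kcal/mol, four in five between -17.1 kcal/mol and -14.4 kcal/mol; this step lies inside that range. The finer rule puts the reaction energy in free energy of a further step of the class at its electronic reaction energy less 15.5 kcal/mol, margin 1.6 kcal/mol, that range's farthest reach from its median; it is the correction's spread that the margin measures: how accurate the reaction energy is at this level is another matter. On this step the rule by the count of molecules gives -2.4 kcal/mol, which is the computed value to the tenth. With the class's median instead, 12.7 kcal/mol less 15.5 kcal/mol makes -2.8 kcal/mol, 0.4 kcal/mol away from the computed -2.4 kcal/mol, inside the class's margin of 1.6 kcal/mol; the nearer estimate is the coarser one. The def2-SVP basis is too small for the bonds of oxidised sulfur. On the same geometries the more reliable ωB97M-V/def2-TZVP gives this step an electronic reaction energy of +19.2 kcal/mol. In free energy that makes +4.1 kcal/mol, which is uphill, not downhill.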